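`O=C[C:2]1=[CH:3][CH2:6][S:5](=O)(=O)[CH2:4][CH:10]=[CH:9]1`

A: The bonds to settle are C6-S5 and C4-S5, in this step: `O=C[C:2]1=[CH:3][CH2:6][S:5](=O)(=O)[CH2:4][CH:10]=[CH:9]1>>O=C/[C:2]([CH:3]=[CH2:6])=[CH:9]/[CH:10]=[CH2:4].O=[S:5]=O`. Both break, and no pair of atoms that stands apart in the reactant ends up joined by a new bond.

B: And the carbon frame?

A: C6-C3, C2-C9 and C10-C4 rise to double bonds; C3-C2 and C9-C10 drop to single bonds. The formyl group stays on C2 throughout. The seven-membered ring of the reactant opens, and the sulfur leaves with both of its oxygens.

A: As drawn, from left to right, this step is a cheletropic loss of sulfur dioxide from a 2,7-dihydrothiepine 1,1-dioxide to a hexa-1,3,5-triene whose middle double bond is cis along the chain.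

B: Then two things are open. How high is the saddle point, and does its height stay one number when the kind of energy changes? And where does the step end?

A: Take the convention now. Unless something else is named, an energy here is an electronic energy at ωB97M-V/def2-TZVP on geometries from B3LYP-D3(BJ)/def2-SVP in the gas phase, and a barrier is counted from the reactant at its lowest located minimum.

B: So what stands at the saddle point?

A: The calculation places a barrier of 37.9 kcal/mol in electronic energy above the reactant at its lowest located minimum at ωB97M-V/def2-TZVP//B3LYP-D3(BJ)/def2-SVP in the gas phase there.

B: And the next term?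

A: That count gives a barrier of 35.0 kcal/mol in electronic energy with zero-point energy above the reactant at its lowest located minimum at ωB97M-V/def2-TZVP//B3LYP-D3(BJ)/def2-SVP in the gas phase.

B: Enthalpy next?

A: Enthalpy comes out as a barrier of 35.7 kcal/mol in enthalpy above the reactant at its lowest located minimum at ωB97M-V/def2-TZVP//B3LYP-D3(BJ)/def2-SVP in the gas phase.

B: And free energy, with every mode treated alike?

A: The saddle point then has a barrier of 33.1 kcal/mol in free energy (harmonic, 1 atm) above the reactant at its lowest located minimum at ωB97M-V/def2-TZVP//B3LYP-D3(BJ)/def2-SVP in the gas phase.

B: The low modes are the next choice.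

A: Treating them separately yields a barrier of 33.7 kcal/mol in free energy (low modes after Grimme, 1 atm) above the reactant at its lowest located minimum at ωB97M-V/def2-TZVP//B3LYP-D3(BJ)/def2-SVP in the gas phase.

B: What is left is the standard state. What is that, exactly?

A: The standard state is the reference at which every species is taken to stand when a free energy is quoted: a fixed concentration for dissolved species, a fixed pressure for a gas.

B: Then take the molar reference.

A: The harmonic treatment there comes to a barrier of 33.1 kcal/mol in free energy (harmonic, 1 M) above the reactant at its lowest located minimum at ωB97M-V/def2-TZVP//B3LYP-D3(BJ)/def2-SVP in the gas phase. With the separate treatment of low modes, the calculation has a barrier of 33.7 kcal/mol in free energy (low modes after Grimme, 1 M) above the reactant at its lowest located minimum at ωB97M-V/def2-TZVP//B3LYP-D3(BJ)/def2-SVP in the gas phase.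

B: Where does the step lead?

A: The step has a reaction energy in electronic energy between the minima at the two ends of the path at ωB97M-V/def2-TZVP//B3LYP-D3(BJ)/def2-SVP in the gas phase that comes to 24.3 kcal/mol.

B: The path also has a reaction energy in electronic energy between the minima at the two ends of the path at B3LYP-D3(BJ)/def2-SVP in the gas phase that comes to 13.6 kcal/mol.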